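`CC[C:4](CC)([C:2](=[O:8])[O-:3])[N+:9](=[O:10])[O-:7]`

The reacting carbon C4 bears no hydrogen: two ethyl groups sit on it, together with a carboxylate group through C2 and a nitro group through N9. In the reactant as drawn, O3 and O7 carry negative charges and N9 a positive one. The reaction as drawn is `CC[C:4](CC)([C:2](=[O:8])[O-:3])[N+:9](=[O:10])[O-:7]>>CC[C:4](CC)=[N+:9]([O-:10])[O-:7].[C:2](=[O:8])=[O:3]`. The step drawn here, read from left to right, is a loss of carbon dioxide from a nitroacetate anion. C2-C4 is the bond that breaks. C4-N9 rises to a double bond, O3-C2 rises to a double bond, and N9-O10 drops to a single bond. On the right, C4 keeps both ethyl groups, and N9 carries O7 and O10, each drawn with a negative charge. The second molecule holds C2, O3 and O8.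

From the structures alone, one would expect the nitro group to decide how hard this cleavage is. The forecaster reasoned that the electron pair of the breaking bond would stay on C4 and pass onto the nitro group. It reasoned that the negative charge would then spread over O7 and O10. It expected the ethyl groups to work slightly against the step. It also expected the change of C4 from tetrahedral to trigonal to help the step. The forecaster concluded that this change and the nitro group should outweigh the ethyl effect. For the overall energy, the forecaster argued that the second carbon-oxygen double bond of carbon dioxide would compensate for the lost bond to C2. It thought that delocalization in the product and the change at C4 would add to this. It expected the electronic energy to fall over the step.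

How high is the saddle point? The level is ωB97M-V/def2-TZVP//B3LYP-D3(BJ)/ma-def2-SVP (with p functions on hydrogen) in a conductor-like polarizable continuum model of water, the energies are given in electronic energy and a barrier is counted from the reactant at its lowest located minimum, unless something else is named; the geometries were optimised in that medium too. The climb from reactant to saddle point comes out as a barrier of 19.5 kcal/mol above the reactant at its lowest located minimum, in electronic energy at ωB97M-V/def2-TZVP//B3LYP-D3(BJ)/ma-def2-SVP (with p functions on hydrogen) in a conductor-like polarizable continuum model of water. The blind forecast of 19.0 kcal/mol for the barrier in electronic energy above the reactant at its lowest located minimum at ωB97M-V/def2-TZVP//B3LYP-D3(BJ)/ma-def2-SVP (with p functions on hydrogen) in a conductor-like polarizable continuum model of water proved 0.5 kcal/mol too low, which counts as a hit.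

What happens to that number as the kind of energy changes? With zero-point energy, the calculation has a barrier of 17.6 kcal/mol above the reactant at its lowest located minimum, in electronic energy with zero-point energy at ωB97M-V/def2-TZVP//B3LYP-D3(BJ)/ma-def2-SVP (with p functions on hydrogen) in a conductor-like polarizable continuum model of water. Enthalpy comes next, with a barrier of 17.9 kcal/mol above the reactant at its lowest located minimum, in enthalpy at ωB97M-V/def2-TZVP//B3LYP-D3(BJ)/ma-def2-SVP (with p functions on hydrogen) in a conductor-like polarizable continuum model of water. The harmonic treatment of free energy gives a barrier of 17.1 kcal/mol above the reactant at its lowest located minimum, in free energy (harmonic, 1 atm) at ωB97M-V/def2-TZVP//B3LYP-D3(BJ)/ma-def2-SVP (with p functions on hydrogen) in a conductor-like polarizable continuum model of water.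

The treatment of low modes after Grimme places the entropy of each vibration between that of a harmonic oscillator and that of a free rotor, closer to the rotor the softer the vibration, while zero-point energy and enthalpy stay harmonic. Under that treatment, the saddle point stands at a barrier of 17.2 kcal/mol above the reactant at its lowest located minimum, in free energy (low modes after Grimme, 1 atm) at ωB97M-V/def2-TZVP//B3LYP-D3(BJ)/ma-def2-SVP (with p functions on hydrogen) in a conductor-like polarizable continuum model of water. A change of standard state gives a barrier of 17.1 kcal/mol above the reactant at its lowest located minimum, in free energy (harmonic, 1 M) at ωB97M-V/def2-TZVP//B3LYP-D3(BJ)/ma-def2-SVP (with p functions on hydrogen) in a conductor-like polarizable continuum model of water. Its low-mode counterpart is a barrier of 17.2 kcal/mol above the reactant at its lowest located minimum, in free energy (low modes after Grimme, 1 M) at ωB97M-V/def2-TZVP//B3LYP-D3(BJ)/ma-def2-SVP (with p functions on hydrogen) in a conductor-like polarizable continuum model of water.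

From where is the climb counted? Each of these barriers starts from the reactant at its lowest located minimum. The minimum at the reactant end of the path is a starting point of its own, and the count from there yields a barrier of 19.6 kcal/mol above the minimum at the reactant end of the path, in electronic energy at ωB97M-V/def2-TZVP//B3LYP-D3(BJ)/ma-def2-SVP (with p functions on hydrogen) in a conductor-like polarizable continuum model of water.

Where does the step lead? The path has a reaction energy that comes to 13.6 kcal/mol between the minima at the two ends of the path, in electronic energy at ωB97M-V/def2-TZVP//B3LYP-D3(BJ)/ma-def2-SVP (with p functions on hydrogen) in a conductor-like polarizable continuum model of water. The same minima show a reaction energy that comes to 10.8 kcal/mol between the minima at the two ends of the path, in electronic energy at B3LYP-D3(BJ)/ma-def2-SVP (with p functions on hydrogen) in a conductor-like polarizable continuum model of water. The two sides give a reaction energy that comes to 15.9 kcal/mol between the separate, relaxed molecules of the two sides, in electronic energy at ωB97M-V/def2-TZVP//B3LYP-D3(BJ)/ma-def2-SVP (with p functions on hydrogen) in a conductor-like polarizable continuum model of water. The blind forecast of -6.0 kcal/mol for the reaction energy in electronic energy between the separate, relaxed molecules of the two sides at ωB97M-V/def2-TZVP//B3LYP-D3(BJ)/ma-def2-SVP (with p functions on hydrogen) in a conductor-like polarizable continuum model of water proved 21.9 kcal/mol too low.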